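`C[C:2](C)=[C:4](N)[O:9][OH:7]`

Five atoms carry all the bond changes in this step, and at the saddle point they close a ring: H7, O7, O9, C4, C2. Going round it in the starting material `C[C:2](C)=[C:4](N)[O:9][OH:7]`: H7 sits on O7, O7 is bonded to O9, O9 to C4, and C4 is doubly bonded to C2. C2 also carries two methyl groups, and C4 carries the amino group. The hydrogen has to travel from one end of this chain to the other.

The product is `C[CH:2](C)/[C:4](N)=[O+:9]\[O-:7]`. Reading the two drawings side by side gives four changes. O7-H7 breaks. C2-H7 forms. C4-C2 drops to a single bond. C4-O9 rises to a double bond. O7 and O9 stay bonded to each other throughout, and in the product drawing O9 bears a formal positive charge and O7 a formal negative one. The starting material is drawn with no formal charges at all.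

Note to self on how the numbers were obtained: the saddle point and the minima on either side of it were optimised at B3LYP-D3(BJ)/def2-SVP in the gas phase, and the other two levels are single points on those same structures.

Questions to keep open while reading on. How high is the climb for moving H7 across the ring? Where does the product end of the path lie against the reactant end? How much does each answer move when the functional and basis set are swapped?

Convention for everything below: unless something else is named, an energy here is an electronic energy at B3LYP-D3(BJ)/def2-SVP in the gas phase, and a barrier is counted from the minimum at the reactant end of the path.

Starting with the geometry's own level, the calculation gives a 25.1 kcal/mol barrier in electronic energy above the minimum at the reactant end of the path at B3LYP-D3(BJ)/def2-SVP in the gas phase. For the two ends of the path it gives a reaction energy of 9.0 kcal/mol in electronic energy between the minima at the two ends of the path at B3LYP-D3(BJ)/def2-SVP in the gas phase.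

Next functional, with the triple-zeta basis. Here the calculation gives a 28.9 kcal/mol barrier in electronic energy above the minimum at the reactant end of the path at M06-2X/def2-TZVP//B3LYP-D3(BJ)/def2-SVP in the gas phase. As for the shift, going from B3LYP-D3(BJ)/def2-SVP to M06-2X/def2-TZVP//B3LYP-D3(BJ)/def2-SVP, in electronic energy in the gas phase, raises the barrier, counted from the minimum at the reactant end of the path, by 3.8 kcal/mol. The product side comes out with a reaction energy of 10.0 kcal/mol in electronic energy between the minima at the two ends of the path at M06-2X/def2-TZVP//B3LYP-D3(BJ)/def2-SVP in the gas phase.

Third functional, same triple-zeta basis. The calculation gives a 26.8 kcal/mol barrier in electronic energy above the minimum at the reactant end of the path at ωB97M-V/def2-TZVP//B3LYP-D3(BJ)/def2-SVP in the gas phase. Again as a shift, going from B3LYP-D3(BJ)/def2-SVP to ωB97M-V/def2-TZVP//B3LYP-D3(BJ)/def2-SVP, in electronic energy in the gas phase, raises the barrier, counted from the minimum at the reactant end of the path, by 1.7 kcal/mol. For the ends of the path the calculation gives a reaction energy of 8.6 kcal/mol in electronic energy between the minima at the two ends of the path at ωB97M-V/def2-TZVP//B3LYP-D3(BJ)/def2-SVP in the gas phase.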